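The bonds to make and break carry their atom labels in this drawing: `CC[C:9]1=[CH:1][CH2:8][O:5][S@:3](=O)[CH2:6]1>>CC[C:9]([CH:1]=[CH2:8])=[CH2:6].O=[S:3]=[O:5]`. The step drawn here, read from left to right, is a retro-hetero-Diels-Alder loss of sulfur dioxide from a sultine to a diene. The sultine `CC[C:9]1=[CH:1][CH2:8][O:5][S@:3](=O)[CH2:6]1` is a six-membered ring running C9, C1, C8, O5, S3, C6 and back to C9, with a double bond between C9 and C1. An ethyl group sits on C9. The ring sulfur S3 is a stereocentre and carries a second oxygen through a double bond. On the product side stand two separate molecules: the open-chain diene `[CH2:8]=[CH:1][C:9](=[CH2:6])CC` and sulfur dioxide `O=[S:3]=[O:5]`. Two ring bonds break, C6-S3 and C8-O5. C6 and C8 are both methylene carbons in the ring, and they become the two ends of the diene. C6-C9 rises to a double bond, and C1-C8 rises to a double bond. C9-C1 drops to a single bond. O5-S3 rises to a double bond. Electronic energies in the gas phase are used throughout; the geometries come from B3LYP-D3(BJ)/def2-SVP and stay the same at both levels; reaction energies are differences between the separate, relaxed molecules of the two sides. For this step the calculation gives a reaction energy of 9.6 kcal/mol at B3LYP/def2-SVP and of 16.0 kcal/mol at B3LYP-D3(BJ)/def2-SVP; the shift is +6.4 kcal/mol. Over 326 counted steps of this class, the median shift is +7.7 kcal/mol and eight of ten fall between +6.0 kcal/mol and +8.9 kcal/mol; this step is among those counted and lies inside that span. For a further step of this class, add 7.7 kcal/mol to its reaction energy at B3LYP/def2-SVP to estimate the one at B3LYP-D3(BJ)/def2-SVP, give or take 1.7 kcal/mol, that span's farthest reach from its median; the margin tells how well the one level can stand in for the other in this class, not how accurate either is. On this step: 9.6 kcal/mol plus 7.7 kcal/mol gives 17.3 kcal/mol; at B3LYP-D3(BJ)/def2-SVP the calculation gives 16.0 kcal/mol, 1.3 kcal/mol away, inside the margin. Oxidised sulfur needs a larger basis than def2-SVP. With the geometries unchanged, a better level, ωB97M-V/def2-TZVP, gives this step a reaction energy of +9.8 kcal/mol.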